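The reaction `CC(=O)N(C)[C:2](=[CH2:5])[N-:7][N+:6]#[C:8]C>>CC(=O)N(C)[C:2]1=[N:7][N:6]=[C:8](C)[CH2:5]1` calls for one new bond, C8-C5, which joins the methylene carbon C5 to the carbon C8 that carries a methyl group. No bond breaks as drawn; the remaining changes lie in the drawn bond multiplicities. C2-C5 drops to a single bond. N7-C2 rises to a double bond. C8-N6 is drawn triple in the reactant and double in the product. The reactant has a formal negative charge on N7 and a formal positive charge on N6, whereas the product is drawn with formal charges on neither atom. The substituent on C2, a nitrogen bearing a methyl and an acetyl group, stays as it is. The drawn product holds a ring of five atoms.

As drawn, from left to right, this step is a 1,5-electrocyclisation of an N-vinyl nitrile imine.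

This saddle point carries several barrier numbers, each correct in its own setting. How high does it stand above the reactant? From which point is that height counted? How far does the number move when the method for the energy or the surrounding medium changes?

Unless something else is named, an energy here is an electronic energy at ωB97M-V/def2-TZVP on geometries from B3LYP-D3(BJ)/def2-SVP in the gas phase, and a barrier is counted from the reactant at its lowest located minimum. The calculation then places the saddle point at a 14.6 kcal/mol barrier in electronic energy above the reactant at its lowest located minimum at ωB97M-V/def2-TZVP//B3LYP-D3(BJ)/def2-SVP in the gas phase.

Does the number move with the starting point of the count? The same saddle point also has an 11.0 kcal/mol barrier in electronic energy above the minimum at the reactant end of the path at ωB97M-V/def2-TZVP//B3LYP-D3(BJ)/def2-SVP in the gas phase.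

How does the height depend on the method for the energy? With the saddle point and the minima on both sides kept as optimised at B3LYP-D3(BJ)/def2-SVP, the barrier in electronic energy above the reactant at its lowest located minimum in the gas phase comes to 16.2 kcal/mol at B3LYP-D3(BJ)/def2-SVP, 15.2 kcal/mol at B3LYP/6-31G(d), 14.2 kcal/mol at B3LYP-D3(BJ)/6-31G(d), 16.7 kcal/mol at ωB97X-D/def2-TZVP and 14.6 kcal/mol at ωB97M-V/def2-TZVP. Two of these values can be set against the level of the geometries themselves. In electronic energy in the gas phase, the change from B3LYP-D3(BJ)/def2-SVP to B3LYP-D3(BJ)/6-31G(d)//B3LYP-D3(BJ)/def2-SVP lowers the barrier, counted from the reactant at its lowest located minimum, by 2.0 kcal/mol. For the second comparison, in electronic energy in the gas phase, the change from B3LYP-D3(BJ)/def2-SVP to ωB97X-D/def2-TZVP//B3LYP-D3(BJ)/def2-SVP moves the barrier, counted from the reactant at its lowest located minimum, by 0.5 kcal/mol, which counts as about the same.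

The surroundings are the last variation. Going from the gas phase to a conductor-like polarizable continuum model of acetonitrile at B3LYP-D3(BJ)/def2-SVP, in electronic energy, moves the barrier, counted from the reactant at its lowest located minimum, by 0.6 kcal/mol, which counts as about the same. Beside it, going from the gas phase to the SMD (solvation model based on density) continuum model of acetonitrile at B3LYP-D3(BJ)/def2-SVP, in electronic energy, moves the barrier, counted from the reactant at its lowest located minimum, by 0.3 kcal/mol, which counts as about the same. A second solvent enters next, and going from the gas phase to a conductor-like polarizable continuum model of toluene at B3LYP-D3(BJ)/def2-SVP, in electronic energy, moves the barrier, counted from the reactant at its lowest located minimum, by 0.3 kcal/mol, which counts as about the same. In the remaining treatment, going from the gas phase to the SMD (solvation model based on density) continuum model of toluene at B3LYP-D3(BJ)/def2-SVP, in electronic energy, moves the barrier, counted from the reactant at its lowest located minimum, by 0.1 kcal/mol, which counts as about the same.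

Where does the step lead once the ring has closed?

The step shows a -48.6 kcal/mol reaction energy in electronic energy between the minima at the two ends of the path at B3LYP-D3(BJ)/def2-SVP in the gas phase. The step has a -58.4 kcal/mol reaction energy in electronic energy between the minima at the two ends of the path at ωB97M-V/def2-TZVP//B3LYP-D3(BJ)/def2-SVP in the gas phase.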